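`COC(=O)C[N+:3](=[CH2:5])[O-:4].CC/[CH:2]=[CH:1]/C=O>>CC[C@@H:2]1[O:4][N:3](CC(=O)OC)[CH2:5][C@H:1]1C=O`

`c1ccc([N+:3](=[CH2:5])[O-:4])cc1.CC/[CH:2]=[CH:1]/C=O>>CC[C@H:2]1[O:4][N:3](c2ccccc2)[CH2:5][C@@H:1]1C=O`

The two reactions shown share their class: either one, taken from left to right as drawn, is a 1,3-dipolar cycloaddition of a nitrone to an alkene.

The single change between the two structures is the group on N3: (methoxycarbonyl)methyl in the (methoxycarbonyl)methyl member, phenyl in the phenyl member. On the left-hand side of each reaction stand two separate molecules. One is the nitrone, in which N3 carries the changed group, a formal positive charge, a double bond to the methylene carbon C5 and a single bond to O4, which carries a formal negative charge. The other is the aldehyde common to both members, with a double bond between C1 and C2, a formyl group on C1 and an ethyl group on C2. On the right-hand side of each reaction stands one molecule, free of formal charges, with a five-membered ring of the atoms C1, C2, O4, N3 and C5. The right-hand side has two bonds that the left-hand side lacks: C5-C1 forms and O4-C2 forms. Gone are the two double bonds: C5-N3 drops to a single bond and C1-C2 drops to a single bond. The changed group sits on N3 on both sides, and N3 is an atom whose bonds change. In the phenyl member a ring carbon of the phenyl group is bonded directly to N3. In the (methoxycarbonyl)methyl member a methylene carbon is bonded to N3, and the ester group is attached to that methylene carbon.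

Structures are not part of the comparison: reactants and products are those optimised at B3LYP-D3(BJ)/def2-SVP for both levels; lower means further towards the negative; at 1.0 kcal/mol or less apart, two reaction energies are too close to call; the four reaction energies are electronic energies, computed for the gas phase; right-hand side less left-hand side, taken between the separate, relaxed molecules of the two sides: that is either member's reaction energy.

At B3LYP-D3(BJ)/def2-SVP the reaction energy of the (methoxycarbonyl)methyl member is -29.4 kcal/mol and that of the phenyl member -32.9 kcal/mol; the difference comes to 3.5 kcal/mol, and the lower value belongs to the phenyl member.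

At B3LYP-D3(BJ)/def2-TZVP the (methoxycarbonyl)methyl member shows a reaction energy of -21.1 kcal/mol, the phenyl member one of -25.6 kcal/mol: the phenyl member is lower in reaction energy by 4.5 kcal/mol.

Run the phenyl member's reaction forwards and the (methoxycarbonyl)methyl member's backwards, on paper: the energy of that exchange is the phenyl member's reaction energy less the (methoxycarbonyl)methyl member's.

The step from B3LYP-D3(BJ)/def2-SVP to B3LYP-D3(BJ)/def2-TZVP changes the reaction energy of the (methoxycarbonyl)methyl member by +8.3 kcal/mol and that of the phenyl member by +7.3 kcal/mol; the difference was -3.5 kcal/mol and becomes -4.5 kcal/mol: a change of 1.0 kcal/mol.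

Within the class (286 counted pairs from 353 reactions), signs aside, the median is 7.1 kcal/mol for a reaction energy's shift and 0.6 kcal/mol for a difference's change, and 1.1 kcal/mol bounds the change in eight pairs out of ten; 195 pairs can be ranked at B3LYP-D3(BJ)/def2-SVP, and at B3LYP-D3(BJ)/def2-TZVP the ranking is unchanged in 176, reversed in none and lost, as too close, in 19; this pair was itself counted.

If a further pair from the class is to be judged, no correction is applied: the difference at B3LYP-D3(BJ)/def2-SVP is taken over at B3LYP-D3(BJ)/def2-TZVP, and eight times out of ten that misses by 1.1 kcal/mol or less; of the 195 ranked pairs the ranking survives in 176; for a single reaction energy the median shift is 7.1 kcal/mol, two times the difference's 0.6 kcal/mol or more; agreement between the two settings is counted; the accuracy of either level is a separate matter.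

In this pair the difference changes by 1.0 kcal/mol, within the rule's 1.1 kcal/mol; the phenyl member stays the lower member, at B3LYP-D3(BJ)/def2-SVP and at B3LYP-D3(BJ)/def2-TZVP.

How often such an estimate holds was counted on some computed cases of the class; for further cases it may hold less often.

On the same geometries the more reliable ωB97M-V/def2-TZVP gives reaction energies of -32.4 kcal/mol for the (methoxycarbonyl)methyl member and -36.8 kcal/mol for the phenyl member.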